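At the reactant end of the path, the bonds stand as drawn in the two starting molecules, `COC(=O)C#[N+][S-]` and `COC(=O)C#CC(F)(F)F`. With labels on the reacting atoms, the step is written `COC(=O)[C:5]#[N+:3][S-:8].COC(=O)[C:9]#[C:7]C(F)(F)F>>COC(=O)[c:5]1[n:3][s:8][c:7](C(F)(F)F)[c:9]1C(=O)OC`. The step drawn here, read from left to right, is a 1,3-dipolar cycloaddition of a nitrile sulfide to an alkyne.

In the first molecule, C5 carries an ester group and is joined by a triple bond to N3. N3 bears a positive formal charge and is bonded to S8, which bears a negative formal charge. The chain of these three atoms has a carbon at one end and a sulfur at the other. In the second molecule, a triple bond joins C9 and C7. C9 carries an ester group, and C7 carries a trifluoromethyl group.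

Two bonds form in the step as drawn: C5-C9 and S8-C7. Each end of the chain is thus joined to one carbon of the alkyne. The drawn product has a five-membered ring. Nitrogen and sulfur stand next to each other in that ring, two ester groups sit on adjacent carbons, and the trifluoromethyl group sits on the carbon bonded to sulfur. C5-N3 and C9-C7 are drawn as triple bonds on the left and as ring bonds on the right.

The atom pairs to look at along the path are C5 with C9 and S8 with C7. Each pair is followed by its distance and its bond order, and the charges are IAO charges and the bond orders are of Wiberg's kind, in the IAO basis. For the energies, unless something else is named, an energy here is an electronic energy at B3LYP-D3(BJ)/def2-SVP in the gas phase, and a barrier is counted from the complex of the two partners. In the calculation, at 1% of the stretch of the path in which the bonds change the electronic energy at B3LYP-D3(BJ)/def2-SVP in the gas phase is 5.7 kcal/mol above the complex of the two partners, with C5-C9 at 2.78 Å (bond order 0.04), S8-C7 at 2.88 Å (0.09).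

Where does the transition state lie? The transition state lies at 26% of the stretch of the path in which the bonds change.

How high does it stand? The calculation gives an 8.3 kcal/mol barrier in electronic energy above the complex of the two partners at B3LYP-D3(BJ)/def2-SVP in the gas phase. Beside that value stands an 8.1 kcal/mol barrier in electronic energy above the complex of the two partners at ωB97M-V/def2-TZVP//B3LYP-D3(BJ)/def2-SVP in the gas phase.

How far have the two forming bonds come at the transition state? The two forming bonds have made 17% of their change in bond order at the transition state, on average: by that measure (under 40% early, over 60% late) it is early; where it lies on the way, in per cent of the stretch, is another measure. Along the path the bonds change in one stage.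

Toward the close of the stretch, the pairs to look at are again C5 with C9 and S8 with C7. On the computed path, at 97% of the stretch of the path in which the bonds change the electronic energy at B3LYP-D3(BJ)/def2-SVP in the gas phase is 56.7 kcal/mol below the complex of the two partners, with C5-C9 at 1.48 Å (bond order 1.16), S8-C7 at 1.85 Å (1.10). The point at 97% of that stretch is not the path's end: its energy stands 22.9 kcal/mol above the minimum at the product end of the path. The calculation gives a reaction energy of -79.6 kcal/mol in electronic energy between the minima at the two ends of the path at B3LYP-D3(BJ)/def2-SVP in the gas phase. For steps much like this one the more reliable ωB97M-V/def2-TZVP puts the reaction energy about 11 kcal/mol lower than B3LYP-D3(BJ)/def2-SVP does, which would make it about -91 kcal/mol for this step.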